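Start with the bonds you have to make and break in `CC(C)(C)[C:9]1=[CH:5][CH2:8][CH2:7]1>>CC(C)(C)[C:9]([CH:5]=[CH2:8])=[CH2:7]`: they are C8-C7, C8-C5, C9-C7 and C5-C9. As drawn, from left to right, this step is an electrocyclic ring opening of a cyclobutene. What do you have in front of you on the left? A four-membered carbon ring, which you can walk round from C9 to C5, on to C8, on to C7 and back to C9. C9 and C5 are the two alkene carbons of that ring, and C8 and C7 are its two methylene carbons. What sits at these atoms beyond the ring? C9 carries a tert-butyl group, C5 carries one hydrogen, and C8 and C7 carry two hydrogens each. The tert-butyl group has no labelled atom, and none of its bonds is among those that change. Which bond is lost? C8-C7 breaks, and that opens the ring. What about the other three? C5-C9 drops to a single bond. C8-C5 rises to a double bond. C9-C7 rises to a double bond. All three of these join atoms that are already bonded on the left, so no new pair of atoms is linked. What do you get on the right? An open chain running C7, C9, C5, C8 with two double bonds, a diene, in which C9 bears the tert-butyl group and C7 and C8 are methylene ends. Do any atoms enter or leave? None do: each hydrogen stays on its carbon, and the two sides are isomers. Gas phase, electronic energies, barriers from the reactant at its lowest located minimum; the geometries come from B3LYP-D3(BJ)/def2-SVP. The barrier of this step: 36.9 kcal/mol at B3LYP-D3(BJ)/def2-SVP; 34.7 kcal/mol at B3LYP-D3(BJ)/def2-TZVP; the move, -2.2 kcal/mol. In its class, 208 steps computed alike, the same change comes to -2.1 kcal/mol in the median and to between -2.4 kcal/mol and -1.6 kcal/mol in eight of ten: this step lies inside that span. A next step of this class computed alike: its barrier at B3LYP-D3(BJ)/def2-SVP plus the class's median, give or take 0.5 kcal/mol, is what to expect at B3LYP-D3(BJ)/def2-TZVP: it held in eight of ten or more of these steps. Tried on this step: 34.8 kcal/mol expected, 34.7 kcal/mol found at B3LYP-D3(BJ)/def2-TZVP: off by 0.1 kcal/mol, inside the allowance.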